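The forecaster had the two structures, the list of bonds that change, the level and the medium to go on. It saw no number from the calculation. The reaction as drawn is `C[CH:7]=[C:3]=O.ClC=[C:4]=[O:9]>>C[C@H:7]1[C:3](=O)[O:9]/[C:4]1=C\Cl`. As drawn, from left to right, this step is a [2+2] cycloaddition of two ketenes to a 4-alkylidene beta-lactone (the diketene type). Partner A is `C[CH:7]=[C:3]=O`, which bears C3 and C7, and partner B is `[O:9]=[C:4]=CCl`, which bears C4 and O9.

In partner A, C7 carries the methyl group and is double-bonded to C3, which also holds an oxygen. In partner B, C4 is double-bonded to O9 and to the carbon that carries the chlorine. The drawn product holds a four-membered ring, with a carbon-carbon double bond outside it bearing the chlorine. Two bonds form, C7-C4 and C3-O9.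

The forecaster reasoned that C7 would be the nucleophilic end of partner A, helped by its methyl group. It reasoned that C4 would be the electrophilic site of partner B, made more so by the chlorine on the neighbouring carbon. It expected C7-C4 to be a fairly advanced partial bond at the transition state, while O9 would only be starting to reach toward C3. It guessed a length for each bond on that footing. It judged that the transition state would be central, since the carbon-carbon bond would be largely formed while the carbon-oxygen bond would still be long. For the barrier, the forecaster reasoned that the loss of entropy on joining two molecules should add to the electronic barrier in the free energy. It expected the methyl group on one partner and the chlorine on the other to polarize the pair and help bring the barrier down.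

Now the calculation, which locates a saddle point with a single imaginary frequency of 265i cm-1. The optimised structure has C7-C4 measuring 1.67 Å at the transition state. The forecast of 1.95 Å for C7-C4 came out 0.28 Å too long. On the oxygen side, the computed geometry has C3-O9 measuring 2.45 Å. The forecast of 2.35 Å for C3-O9 came out 0.10 Å too short, which counts as a hit. The path finishes with C7-C4 measuring 1.51 Å at the product end of the path and C3-O9 measuring 1.40 Å.

Next, the electrons. The charges are IAO charges and the bond orders are of Wiberg's kind, in the IAO basis, at B3LYP-D3(BJ)/def2-SVP. The new links stand at a bond order of 0.69 for C7-C4 at the transition state and a bond order of 0.13 for C3-O9. For the two old bonds the calculation has a bond order of 1.19 for C7-C3 and a bond order of 1.49 for C4-O9. C7-C4 has covered 70% of the way to its product bond order, and C3-O9 has covered 13% of the way to its product bond order. The two forming bonds have made 42% of their change in bond order on average. The blind forecast that the transition state would be central holds: the saddle point is central. Along the path C7-C4 changes before C3-O9, and along the path the bonds change in one stage. The two new bonds show a synchronicity of 0.31 at the transition state.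

Then the charge. Partner A has given up 0.49 e of charge at the transition state, and partner B has taken up 0.49 e of charge at the transition state. On the orbitals, the gap from the HOMO of partner B to the LUMO of partner A at B3LYP-D3(BJ)/def2-SVP, 5.6 eV, is larger than the gap from the HOMO of partner A to the LUMO of partner B at B3LYP-D3(BJ)/def2-SVP, 4.1 eV.

What remains is the energy. The level is ωB97M-V/def2-TZVP//B3LYP-D3(BJ)/def2-SVP in the gas phase and the energies are given in free energy (low modes after Grimme, 1 atm), unless something else is named; a barrier is counted from the separated molecules. Reshaping the two molecules comes at a price. The electronic distortion energy of partner A at B3LYP-D3(BJ)/def2-SVP in the gas phase, 12.8 kcal/mol, is smaller than that of partner B, 27.5 kcal/mol. Against that stands an electronic interaction energy of -29.3 kcal/mol between the two distorted partners at the transition state at B3LYP-D3(BJ)/def2-SVP in the gas phase. Across the equation the calculation has a reaction energy in free energy (low modes after Grimme, 1 atm) between the separate, relaxed molecules of the two sides at ωB97M-V/def2-TZVP//B3LYP-D3(BJ)/def2-SVP in the gas phase that comes to -18.5 kcal/mol.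

The height of the step comes last. The computed profile starts from a barrier in electronic energy above the separated molecules at B3LYP-D3(BJ)/def2-SVP in the gas phase that comes to 10.9 kcal/mol. Keeping the structures of the saddle point and of the minima on both sides as B3LYP-D3(BJ)/def2-SVP gave them, the barrier in free energy (low modes after Grimme, 1 atm) above the separated molecules in the gas phase is 25.7 kcal/mol at B3LYP-D3(BJ)/def2-SVP, 28.5 kcal/mol at B3LYP/6-31G(d), 25.5 kcal/mol at M06-2X/6-311+G(d,p), 27.2 kcal/mol at ωB97X-D/def2-TZVP and 26.2 kcal/mol at ωB97M-V/def2-TZVP. The blind forecast of 27.0 kcal/mol for the barrier in free energy (low modes after Grimme, 1 atm) above the separated molecules at ωB97M-V/def2-TZVP//B3LYP-D3(BJ)/def2-SVP in the gas phase came out 0.8 kcal/mol too high, which counts as a hit.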